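Given `CO` with either `CC(C)OC[CH:1]=[O:8]` or `O=CCc1ccoc1`, what does the group on the aldehyde's alpha carbon do to the barrier of their hydrogen transfer?

In both aldehydes the carbonyl carbon C1 bears one hydrogen and a methylene, and the changed group stands on that methylene. Neither group stands on a reacting atom; each stands on the atom next to C1. In the isopropoxy member an ether oxygen is bound to the methylene, and that oxygen carries the isopropyl unit. In the 3-furyl member a ring carbon is bound to the methylene. That ring has five members, one of them oxygen.

The isopropoxy member is drawn as `[CH3:9][OH:6].CC(C)OC[CH:1]=[O:8]>>[CH2:9]=[O:6].CC(C)OC[CH2:1][OH:8]`, and the 3-furyl member as `[CH3:9][OH:6].c1cc(C[CH:1]=[O:8])co1>>[CH2:9]=[O:6].c1cc(C[CH2:1][OH:8])co1`. H9 passes from C9 to C1, and H6 passes from O6 to O8. H9-C1 and H6-O8 form, while H9-C9 and O6-H6 break. C9-O6 rises to a double bond and C1-O8 drops to a single bond.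

The forecaster reasoned that the barrier would turn on how readily C1 accepts hydride. It reasoned that neither group could conjugate with the carbonyl across the methylene. The isopropoxy oxygen was expected to withdraw electrons by induction and make C1 more receptive. It also thought that the ether oxygen might stabilise the partly protonated O8 through space. The 3-furyl group was thought to act more weakly through the methylene. The forecaster concluded that the isopropoxy member would have the lower barrier, and it estimated the size of the gap.

Here the level is ωB97M-V/def2-TZVP//B3LYP-D3(BJ)/def2-SVP in the gas phase, energies are told in electronic energy and a barrier is measured from the separated molecules, save where something else is named. As to the order of the two members, the blind forecast that the isopropoxy member would have the lower barrier holds: the barrier in electronic energy above the separated molecules at ωB97M-V/def2-TZVP//B3LYP-D3(BJ)/def2-SVP in the gas phase for the isopropoxy member, 28.4 kcal/mol, is lower than that for the 3-furyl member, 30.3 kcal/mol. Set side by side, the barrier in electronic energy above the separated molecules at ωB97M-V/def2-TZVP//B3LYP-D3(BJ)/def2-SVP in the gas phase of the isopropoxy member lies 1.9 kcal/mol below that of the 3-furyl member. The blind forecast of 1.5 kcal/mol for the gap by which the isopropoxy member would lie below the other, both barriers taken in electronic energy above the separated molecules at ωB97M-V/def2-TZVP//B3LYP-D3(BJ)/def2-SVP in the gas phase, came out 0.4 kcal/mol too small, which counts as a hit.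

What do the two transition states look like? The changed group stands next to C1. The bonds to ask about are H9-C1, then H6-O8 on the same aldehyde, then H9-C9 and O6-H6 on the methanol side. Bond orders are Wiberg bond orders in the IAO basis, at B3LYP-D3(BJ)/def2-SVP. Distance by distance and bond by bond, the two members are about the same in the H9-C1 distance, the H6-O8 distance, the H9-C9 distance, the O6-H6 distance, the share of its change in bond order that H9-C1 has made, the share of its change in bond order that H6-O8 has made, the share of its change in bond order that H9-C9 has made and the share of its change in bond order that O6-H6 has made, all at the transition state.

Within each member, how do the four bonds stand to one another? At the transition state of the isopropoxy member, H9-C1, H6-O8, H9-C9 and O6-H6 are about equally far along, and H9-C1, H6-O8, H9-C9 and O6-H6 are about equally far along at the transition state of the 3-furyl member. On the place along the path, the transition state is central in both members.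

Where does the step end? Between the two sides of the reaction, the reaction energy in electronic energy between the separate, relaxed molecules of the two sides at ωB97M-V/def2-TZVP//B3LYP-D3(BJ)/def2-SVP in the gas phase for the isopropoxy member, 0.9 kcal/mol, is lower than that for the 3-furyl member, 3.4 kcal/mol.

Finally, with the method of the geometries, the barrier in electronic energy above the separated molecules at B3LYP-D3(BJ)/def2-SVP in the gas phase for the isopropoxy member, 19.5 kcal/mol, is lower than that for the 3-furyl member, 21.3 kcal/mol.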